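`O=[C:9]=[CH:2]Cl.CO[C:4](OC)=[CH2:5]`

Which bonds have to be made, and which lost, among C2, C9, C4 and C5 in this step: `O=[C:9]=[CH:2]Cl.CO[C:4](OC)=[CH2:5]>>CO[C:4]1(OC)[C:9](=O)[C@H:2](Cl)[CH2:5]1`?

The step drawn here, read from left to right, is a [2+2] cycloaddition of a ketene with an alkene to a cyclobutanone.

What are the two molecules on the left? The first, `O=[C:9]=[CH:2]Cl`, is a ketene: C9 stands doubly bonded to its oxygen and to C2, and C2 carries a chlorine and a hydrogen. The second, `[CH2:5]=[C:4](OC)OC`, is an alkene with a double bond between C4 and C5; C4 carries two methoxy groups and C5 is a methylene end.

What stands on the right? One molecule, `COC1(OC)C[C@@H](Cl)C1=O`, a ketone with a single four-membered ring.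

Which bonds are new? Two bonds form. C2-C5 is the new bond between the chlorine-bearing carbon and the methylene end, and C9-C4 is the new bond between the central carbon of the ketene and the carbon with the two methoxy groups.

Which bonds are gone? C2-C9 drops to a single bond, and C4-C5 drops to a single bond. Each of these pairs of atoms stays joined on the product side.

How does the product read at the reacting atoms? C2 is drawn there with a defined configuration, as a stereocentre that neither reactant has. The chlorine on C2 and the two methoxy groups on C4 stand on the two ring neighbours of the carbonyl carbon C9.

Both reaction energies are differences between the separate, relaxed molecules of the two sides, product side less reactant side; the geometries, the harmonic frequencies and the energies all come from one level, B3LYP-D3(BJ)/def2-SVP in the gas phase; the class is one in which two molecules become one. A correction of +3.6 kcal/mol leads from this step's reaction energy of -29.7 kcal/mol in electronic energy to -26.1 kcal/mol with zero-point energy.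

Zero-point energy is what vibrations hold even at absolute zero; one molecule made from two has more vibrations than the two had together. Taking every class together, over 22,029 computed steps in which two molecules become one, none larger than 28 non-hydrogen atoms, the median correction is +4.5 kcal/mol, four in five from +3.4 kcal/mol to +5.6 kcal/mol; for a similar step of a class not counted here: add 4.5 kcal/mol to its electronic reaction energy; margin 1.1 kcal/mol. That count is mostly of cycloadditions, though, and a whole class of any kind can lie outside its margin.

Within the class, over 85 counted steps, the correction has its median at +4.1 kcal/mol; +3.5 kcal/mol to +5.0 kcal/mol holds four of five; this step's own correction lies inside that range. On a further step of the class the estimate of the reaction energy with zero-point energy is its electronic reaction energy plus 4.1 kcal/mol, give or take 0.9 kcal/mol (how far that range reaches from its median); neither margin says how accurate a reaction energy is at this level: each measures the spread of the correction.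

Worked on this step, the rule by the count of molecules gives -25.2 kcal/mol; computed: -26.1 kcal/mol; 0.9 kcal/mol apart, inside the count's margin of 1.1 kcal/mol. Worked with the class's median, -29.7 kcal/mol plus 4.1 kcal/mol comes to -25.6 kcal/mol, 0.5 kcal/mol from the computed -26.1 kcal/mol, inside the class's margin of 0.9 kcal/mol; the nearer estimate is the class's.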